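The bonds to be made and broken are read from `O=C(C(F)(F)F)[C@H:7]1[CH:8]=[CH:9][CH2:5][CH:10]=[CH:4]1>>O=C(C(F)(F)F)[c:7]1[cH:8][cH:9][cH:5][cH:10][cH:4]1.[H][H]`: H7-H5 forms, while H7-C7 and C5-H5 break. The step drawn here, read from left to right, is a loss of dihydrogen from a cyclohexa-1,4-diene to an arene. The reactant is a six-membered carbon ring in which C7 and C5 stand opposite each other, each a saturated ring carbon. C7 carries H7 and a trifluoroacetyl group, whose carbonyl carbon is bonded to C7 and to a trifluoromethyl group. C5 is a methylene carbon that carries H5 and a second hydrogen. C8-C9 and C10-C4 are drawn as double bonds, and C7-C8, C7-C4, C9-C5 and C5-C10 as single bonds. The two hydrogens that react come from the ring, one from each saturated carbon, and they leave as a molecule of dihydrogen. The other product holds a new benzene ring, in which C7 bears the trifluoroacetyl group and no hydrogen, and C5 bears one hydrogen. Both barriers are electronic energies in the gas phase, counted from the reactant at its lowest located minimum, on geometries from B3LYP-D3(BJ)/def2-SVP. The barrier of this step: 43.8 kcal/mol at B3LYP-D3(BJ)/def2-SVP; 44.5 kcal/mol at B3LYP-D3(BJ)/def2-TZVP; the move, +0.7 kcal/mol. Over 100 steps of the class, computed alike, that change has a median of +0.4 kcal/mol; its middle eight tenths run from +0.2 kcal/mol to +0.6 kcal/mol: this step lies over the upper end of that span. Take the barrier at B3LYP-D3(BJ)/def2-SVP of a next step computed alike and add the median of its class; the barrier at B3LYP-D3(BJ)/def2-TZVP should lie within 0.2 kcal/mol of that: the sum lay that near in eight of ten or more of the steps counted. 0.7 kcal/mol is this step's miss with nothing added, 0.3 kcal/mol its miss with the median added (43.8 kcal/mol gives 44.2 kcal/mol, against 44.5 kcal/mol at B3LYP-D3(BJ)/def2-TZVP); the second is outside the allowance. This step is one of the 100 steps counted.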